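I begin with the forecaster's first thought on seeing this drawing: `c1ccc(nc1)[CH2:8]Nc1oc2c(n1)cc([N+]([O-])=O)cc2.c1cccc2C([N:2](C(=O)c12)[O:3])=O>>o1c(N[CH:8]c2ccccn2)nc2cc(ccc21)[N+](=O)[O-].[N:2]1([OH:3])C(c2ccccc2C1=O)=O`. The forecaster saw the structures, the bonds that change, the method and the questions, but no number. As drawn, the step is a hydrogen atom transfer to the phthalimide N-oxyl radical.

I read the drawing. C8 carries H8, an amine nitrogen and a pyridine ring. That amine nitrogen is joined to the benzoxazole ring. O3 sits on N2 of the imide. C8-H8 breaks and H8-O3 forms.

Now the forecaster's reasoning. The forecaster pictured an electrophilic radical on oxygen, and it reasoned that O3 would pull H8 off C8. It argued that the radical at C8 would be doubly stabilised. The nitrogen lone pair should donate into the singly occupied orbital, and the pyridine ring should delocalise the spin. The forecaster expected a weak C8-H8 bond for that reason. Polar effects should help less than for a simple alkylamine. The forecaster reasoned that the nitro-substituted benzoxazole would draw in the amine lone pair. The forecaster judged that the radical stabilisation would be only partly developed at the transition state. The forecaster assumed an attraction between the two partners, and it argued that this attraction would be partly lost as O3 neared H8. The forecaster concluded with one figure for the barrier. It expected C8-H8 to be stretched at the saddle point, and it expected H8-O3 to come out close to that distance. The forecaster reasoned that oxygen-hydrogen bonds were naturally shorter, but that the transfer would stand short of the centre.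

I commit to those guesses and turn to the calculation. For everything below, the scale is gas-phase electronic energy, from the two partners' complex. The origin of both energies and geometries is a neural network potential, OrbMol v2. The potential mimics ωB97M-V/def2-TZVPD. A small network trained on like steps at the potential's target DFT level corrected the electronic energies.

Energy comes next. The step has an energy change of -1.0 kcal/mol from one end of the path to the other, the products lying together as one complex. Now the height I want. This step carries a barrier that comes to 19.5 kcal/mol. The blind guess of 10.0 kcal/mol for the barrier lay 9.5 kcal/mol too low. Just one starting arrangement and conformer of the partners was followed.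

On to the geometry. I take the oxygen side of H8. The calculation places H8-O3 at 0.99 Å at the end of the path and H8-O3 at 1.25 Å in the transition structure. For this distance, the forecast of 1.26 Å for H8-O3 proved 0.01 Å too long.

N2-O3 belongs beside it. The optimised structures have N2-O3 of length 1.25 Å at the reactant end, N2-O3 at 1.32 Å in the transition structure and N2-O3 at 1.37 Å at the product end of the path.

One bond remains for me. Computed, I have C8-H8 measuring 1.09 Å at the path's reactant end and C8-H8 at 1.30 Å at the transition state. The forecast of 1.27 Å for C8-H8 proved 0.03 Å too short. Zero-point energy is left out of the electronic energies, while a hydrogen moves in this step. The drawing leaves out a hydrogen bond from the former H8 to a ring nitrogen (two bonds from C8), present at the end.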